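Notes to self on the fragmentation of `C=[CH:4][CH:3]([OH:2])OC(=O)O` into `[O:2]=[CH:3]OC(=O)O` and `C=[CH2:4]`. On seeing the structures, the forecaster thought of the ring that the reacting atoms have to close. C3 carries the hydroxyl group with O2 and H2, an oxygen of the carbonate group, a hydrogen, and the vinyl carbon C4. H2 sits on O2, and C4 is the direct neighbour of C3. The forecaster reasoned that the hydrogen would have to travel inside a ring of four atoms, namely O2, C3, C4 and H2. It reasoned that such a four-centre transfer should be poorly aligned, so the barrier should be high. The forecaster argued that the carbonate oxygen on C3 would support the carbonyl group as it develops, and it thought the vinyl group would let C4 take up the hydrogen. The forecaster judged that the new carbonyl group would pay back the bonds given up, so the climb was expected to stay at what it thought typical for four-centre eliminations.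

On geometry, the forecaster pictured the carbon-carbon bond as stretched past its normal length but still partly intact at the saddle point. The hydroxyl bond was expected to be elongated, with the hydrogen shared between O2 and C4. The forecaster concluded that making and breaking would both be about midway, so the transition state should be central.

What the drawn structures say, for my own bookkeeping: O2-H2 breaks, C3-C4 breaks, C4-H2 forms. C3-O2 rises to a double bond. The labelled reaction is `C=[CH:4][CH:3](OC(=O)O)[OH:2]>>O=C(O)O[CH:3]=[O:2].C=[CH2:4]`. The ring of reacting atoms at the transition state has four members.

Now the optimised geometries, bond by bond. The hydroxyl bond starts as O2-H2 at 0.97 Å at the reactant end of the path. At the saddle point the calculation finds O2-H2 at 1.37 Å at the transition state. The forecast of 1.30 Å for O2-H2 was 0.07 Å too short, which counts as a hit. The partner bond of the same hydrogen is C4-H2 at 1.34 Å, on its way to C4-H2 at 1.09 Å at the product end of the path.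

Next the carbon-carbon bond. In the starting minimum the structure has C3-C4 at 1.50 Å at the reactant end of the path. The saddle point shows C3-C4 at 1.87 Å at the transition state. On this length, the forecast of 2.10 Å for C3-C4 was 0.23 Å too long.

A quick look at the vibration that carries the molecule over the top: the computed saddle point has a single imaginary frequency of 2231i cm-1. Within that mode, C4-H2 makes up 52% of the stretching of the three forming and breaking bonds in the imaginary mode, and O2-H2 makes up 47% of the stretching of the three forming and breaking bonds in the imaginary mode. For the remaining bond, C3-C4 makes up 1% of the stretching of the three forming and breaking bonds in the imaginary mode.

Energy comes next, and the convention needs stating once: the level is ωB97M-V/def2-TZVP//B3LYP-D3(BJ)/def2-SVP in the gas phase and the energies are given in electronic energy, unless something else is named; a barrier is counted from the minimum at the reactant end of the path. For the two ends of the path the calculation gives a reaction energy of 7.2 kcal/mol in electronic energy between the minima at the two ends of the path at ωB97M-V/def2-TZVP//B3LYP-D3(BJ)/def2-SVP in the gas phase. The climb itself is a barrier in electronic energy above the minimum at the reactant end of the path at ωB97M-V/def2-TZVP//B3LYP-D3(BJ)/def2-SVP in the gas phase that comes to 84.4 kcal/mol. The blind forecast of 60.0 kcal/mol for the barrier in electronic energy above the minimum at the reactant end of the path at ωB97M-V/def2-TZVP//B3LYP-D3(BJ)/def2-SVP in the gas phase was 24.4 kcal/mol too low.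

What is left is how far each bond has come at the top. Definitions for this part: the bond orders are of Wiberg's kind, in the IAO basis and the charges are IAO charges, at B3LYP-D3(BJ)/def2-SVP. The optimised saddle point has C4-H2 with a bond order of 0.38 at the transition state and O2-H2 with a bond order of 0.25. The heavy-atom bonds are C3-C4 with a bond order of 0.51 and C3-O2 with a bond order of 1.27. In terms of progress, C4-H2 has made 40% of its change in bond order, while O2-H2 has made 71% of its change in bond order. For the carbon-carbon bond, C3-C4 has made 50% of its change in bond order. For the two bonds to the hydrogen, at the transition state, C4-H2 is less advanced than O2-H2. As to the course of the path, along the path the bonds change in one stage.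

Charges, each beside its value in the starting minimum. On the accepting carbon the analysis puts -0.16 e on C4 at the reactant end of the path and -0.34 e on C4 at the transition state. On the oxygen it puts -0.49 e on O2 at the reactant end of the path and -0.59 e on O2 at the transition state. The carbon between them carries 0.28 e on C3 at the reactant end of the path and 0.40 e on C3 at the transition state. The moving hydrogen has 0.34 e on H2 at the reactant end of the path and 0.35 e on H2 at the transition state.

Last item, the place of the saddle point along the change: on average the three forming and breaking bonds stand at 53% of their change in bond order. The blind forecast that the transition state would be central holds: the transition state is central.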